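Exam question: trace the step `COC[N:2]=[N+:6]=[N-:7].CC(=O)c1ccc([C:1]#[CH:4])cc1>>COC[n:2]1[n:6][n:7][c:1](-c2ccc(C(C)=O)cc2)[cH:4]1` from the reactant end of its path to the product end, and state how high its barrier is.

Answer: the reacting atoms form a ring of five atoms, N2, N6 and N7 from the azide `COC[N:2]=[N+:6]=[N-:7]` and C1 and C4 from the alkyne `CC(=O)c1ccc([C:1]#[CH:4])cc1`. In the azide chain, N2 carries the methoxymethyl group and stands at one end, N7 stands at the other end with the formal negative charge, and N6 in the middle has the formal positive charge. On the alkyne, C1 carries the benzene ring with the acetyl group, and C4 carries the hydrogen. The step drawn here, read from left to right, is a 1,3-dipolar cycloaddition of an azide to an alkyne. Two bonds form, N2-C4 and N7-C1, and they close the ring of `COC[n:2]1[n:6][n:7][c:1](-c2ccc(C(C)=O)cc2)[cH:4]1`. In that product N2 still carries the methoxymethyl group, C1 still carries the benzene ring, and C4 still carries its hydrogen. N2-N6 and N6-N7, each drawn double in the azide, stand in the new ring, and C4-C1, drawn triple in the alkyne, stands there as well. The acetyl group stays outside the ring in which the bonds change.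

Energies and bond orders now come in. Unless something else is named, barriers are counted from the complex of the two partners and given in electronic energy, in the gas phase, at B3LYP-D3(BJ)/def2-SVP. Bond orders are Wiberg bond orders in the IAO basis.

Where does the transition state lie? The transition state lies at 30% of the stretch of the path in which the bonds change. The pairs of atoms to look at there are N2 with C4 and N7 with C1. 30% of the way along the stretch of the path in which the bonds change, the electronic energy at B3LYP-D3(BJ)/def2-SVP in the gas phase lies 19.5 kcal/mol above the complex of the two partners; N2-C4 measures 2.12 Å (bond order 0.31), N7-C1 measures 2.28 Å (0.26).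

How high is the barrier? The calculation gives a barrier of 19.5 kcal/mol at B3LYP-D3(BJ)/def2-SVP in the gas phase, in electronic energy, above the complex of the two partners. Beside it stands a barrier of 23.6 kcal/mol at ωB97M-V/def2-TZVP//B3LYP-D3(BJ)/def2-SVP in the gas phase, in electronic energy, above the complex of the two partners.

How far have the two forming bonds come at the transition state? At the transition state the two forming bonds stand, on average, at 22% of their change in bond order; under 40% counts as early and over 60% as late, so it is early; the per cent of the stretch measures something else, the place on the way. Along the path the bonds change in one stage.

Next along the path, the atoms to look at are again N2 and C4, N7 and C1. 97% of the way along the stretch of the path in which the bonds change, the electronic energy at B3LYP-D3(BJ)/def2-SVP in the gas phase lies 48.5 kcal/mol below the complex of the two partners; N2-C4 measures 1.43 Å (bond order 1.18), N7-C1 measures 1.47 Å (1.19).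

The path goes on beyond the point at 97% of that stretch: the energy there is still 19.7 kcal/mol above the minimum at the product end of the path. The step has a reaction energy of -68.2 kcal/mol at B3LYP-D3(BJ)/def2-SVP in the gas phase, in electronic energy, between the minima at the two ends of the path.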